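How far along its path does the saddle point of this step lie, how does that position go with the reaction energy, inside the class and from class to class, and does this step go with its class?

At the reactant end of the path, before any bond has started to change, the molecule is `CO[C:1](=[CH2:3])[N-:9][N+:7]#[C:4]c1ccccc1`, and the whole step as drawn is `CO[C:1](=[CH2:3])[N-:9][N+:7]#[C:4]c1ccccc1>>CO[C:1]1=[N:9][N:7]=[C:4](c2ccccc2)[CH2:3]1`. As drawn, from left to right, this step is a 1,5-electrocyclisation of an N-vinyl nitrile imine.

The reactant is read along its chain. C3 is a methylene end, joined by a double bond to C1. C1 bears a methoxy group and is joined by a single bond to N9, which carries the formal negative charge. N9 is joined by a single bond to N7, which carries the formal positive charge. N7 is joined by a triple bond to C4, and C4 bears a phenyl ring. The two ends of this chain of five atoms are C3 and C4, and these are the atoms that meet in the step.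

C4-C3 forms, and it is the one new bond of the step; as drawn, no bond breaks. C1-C3 drops to a single bond. N9-C1 rises to a double bond. C4-N7 drops to a double bond.

The product is `CO[C:1]1=[N:9][N:7]=[C:4](c2ccccc2)[CH2:3]1`. Its ring has five atoms, three carbons and two nitrogens, and as drawn it carries no formal charge. In that ring C3 stands between C1 and C4, N9 is doubly bound to C1, N7 is doubly bound to C4, and the two nitrogens are joined by a single bond.

The groups at the reacting atoms stay where they stood in the reactant. The new bond joins C4, which bears the phenyl ring, to C3, which bears two hydrogens and no other group. The methoxy group stands on C1, right next to C3. Neither N9 nor N7 bears a group.

At B3LYP-D3(BJ)/def2-SVP in the gas phase: electronic energies, counted from the minimum at the reactant end of the path; a bond's progress is the share made of its change in Wiberg bond order between the path's two ends. This step's barrier is 13.4 kcal/mol and its reaction energy -45.6 kcal/mol. The saddle point in numbers: C4-C3 2.49 Å (bond order 0.29). The forming bond has come 24% of its way at the saddle point; the 104 steps of its class computed alike show a median of 26%, eight of ten between 25% and 28%: this step lies at the lower edge of that span, within a point of its end. Of these steps the half with a reaction energy of -39.9 kcal/mol or under has its saddle points at a median of 26%, the other half at 27%: within a point of each other: in this class the two halves do not part; this step is of the more downhill half. Its class beside two others computed alike, in the order of their median reaction energies; each gives that median and the median of how far the bonds have come at the saddle points: this step's class, 104 steps: -39.9 kcal/mol, 26%; a [2+2] cycloaddition of two ketenes to a 4-alkylidene beta-lactone (the diketene type), 251 steps: -30.7 kcal/mol, 33%; a 1,3-dipolar cycloaddition of a diazo compound to a carbonyl group, 58 steps: -9.7 kcal/mol, 43%. In this step's class the bonds have come within 2 points of the class's median in eight of ten or more of the steps: so much to allow for on a next step of the class. B3LYP-D3(BJ)/def2-SVP puts this step's reaction energy too high: on the same geometries ωB97M-V/def2-TZVP gives -56.6 kcal/mol. At ωB97M-V/def2-TZVP the median reaction energy for this step's class would be about -51 kcal/mol in place of -39.9 kcal/mol.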